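Reactant end of the path, every bond still as drawn. One molecule is `C/[CH:3]=[N+:8](/C)[O-:1]`: C3 carries a methyl group and one hydrogen and is double-bonded to N8; N8 carries the positive charge, a second methyl group and O1; O1 carries the negative charge. The other molecule is `FC(F)(F)[CH:7]=[O:2]`: C7 carries the trifluoromethyl group and one hydrogen and is double-bonded to O2. The drawn step joins them: `C/[CH:3]=[N+:8](/C)[O-:1].FC(F)(F)[CH:7]=[O:2]>>C[C@H:3]1[N:8](C)[O:1][C@@H:7](C(F)(F)F)[O:2]1`. The step drawn here, read from left to right, is a 1,3-dipolar cycloaddition of a nitrone to a carbonyl group.

Reading across the arrow, two bonds form, C3-O2 and O1-C7. C3-N8 drops to a single bond, and O2-C7 drops to a single bond. O1 stays on N8, and the drawn charges on N8 and O1 are gone. The ring in the molecule on the right is five-membered: two carbons, two oxygens and one nitrogen. Going round it: C3, N8, O1, C7, O2, and back to C3. C3 and C7 are stereocentres on the right of the arrow; each carries four different groups. The path here runs through the exo transition state, with the trifluoromethyl group as the reference group. Two things to settle on the way: the place of the transition state and its height.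

For the numbers: what follows is electronic energy at B3LYP-D3(BJ)/def2-SVP in the gas phase wherever nothing else is named, with each barrier counted from the complex of the two partners. The bond orders are of Wiberg's kind, in the IAO basis. Note to self, the atoms to track are C3, O2, O1 and C7.

Look at the pairs C3 and O2, O1 and C7: 27% into the stretch of the path in which the bonds change, the electronic energy at B3LYP-D3(BJ)/def2-SVP in the gas phase stands at 5.1 kcal/mol above the complex of the two partners; C3-O2 is 2.36 Å long (bond order 0.10), O1-C7 is 2.00 Å long (0.30).

Where does the transition state lie? The transition state comes at 55% of the stretch of the path in which the bonds change. How far have the forming bonds got there in bond order? The two forming bonds have made 42% of their change in bond order at the transition state, on average: by that measure (under 40% early, over 60% late) it is central; where it lies on the way, in per cent of the stretch, is another measure. How high does it stand? The calculation gives a barrier of 9.8 kcal/mol in electronic energy above the complex of the two partners at B3LYP-D3(BJ)/def2-SVP in the gas phase. Beside it stands a barrier of 8.2 kcal/mol in electronic energy above the complex of the two partners at ωB97M-V/def2-TZVP//B3LYP-D3(BJ)/def2-SVP in the gas phase. The path has a single stage.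

Now look again at C3-O2 and O1-C7: 98% into the stretch of the path in which the bonds change, the electronic energy at B3LYP-D3(BJ)/def2-SVP in the gas phase stands at 7.5 kcal/mol below the complex of the two partners; C3-O2 is 1.54 Å long (bond order 0.82), O1-C7 is 1.46 Å long (0.91). At 98% of that stretch the path is not yet at its end: the energy there lies 3.5 kcal/mol above the minimum at the product end of the path. For the whole step the calculation gives a reaction energy in electronic energy between the minima at the two ends of the path at B3LYP-D3(BJ)/def2-SVP in the gas phase that comes to -11.0 kcal/mol.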